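`C[C@H:1]1[C:5](=O)[CH:9]=[C:7]1OC(F)(F)F`

Study notes, for later. Start with the drawing. C1 carries a methyl group and one hydrogen, and it is a stereocentre as drawn. C5 is the ketone carbon, C7 carries the trifluoromethoxy group, and C9 carries one hydrogen. C1 is bonded to both C5 and C7. C9 is bonded to both as well, with its double bond going to C7. The reactant holds a four-membered carbon ring. The step as drawn: `C[C@H:1]1[C:5](=O)[CH:9]=[C:7]1OC(F)(F)F>>C/[CH:1]=[C:7](/OC(F)(F)F)[CH:9]=[C:5]=O`.

As drawn, from left to right, this step is an electrocyclic ring opening of a cyclobutenone to a vinylketene.

Now read the two sides against each other. C1-C5 breaks. C7-C1 rises to a double bond and C5-C9 rises to a double bond, while C9-C7 drops to a single bond. C5 ends up with two double bonds, one to oxygen and one to C9, and C1 is no longer a stereocentre. The trifluoromethoxy group stays on C7 and the methyl group stays on C1.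

What, then, is "the barrier" of this one saddle point? How high is it, from where is it counted, and how far does the number move with the level and the medium?

Fix the convention for these notes: what follows is electronic energy at ωB97M-V/def2-TZVP on geometries from B3LYP-D3(BJ)/def2-SVP in the gas phase, with each barrier counted from the reactant at its lowest located minimum, wherever nothing else is named. On that convention this step has a barrier of 29.1 kcal/mol at ωB97M-V/def2-TZVP//B3LYP-D3(BJ)/def2-SVP in the gas phase, in electronic energy, above the reactant at its lowest located minimum.

Next, the starting point of the count. The minimum at the reactant end of the path is a zero of its own. Counted from there, the step has a barrier of 29.1 kcal/mol at ωB97M-V/def2-TZVP//B3LYP-D3(BJ)/def2-SVP in the gas phase, in electronic energy, above the minimum at the reactant end of the path.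

What do other levels give on the same geometries?

The barrier in electronic energy above the reactant at its lowest located minimum in the gas phase, always with the saddle point and the minima on both sides as optimised at B3LYP-D3(BJ)/def2-SVP, comes to 25.7 kcal/mol at B3LYP-D3(BJ)/def2-SVP, 27.7 kcal/mol at PBE0-D3(BJ)/def2-TZVP, 31.2 kcal/mol at ωB97X-D/def2-SVP, 30.0 kcal/mol at ωB97X-D/def2-TZVP and 29.1 kcal/mol at ωB97M-V/def2-TZVP. Now the shifts against the level of the geometries. In electronic energy in the gas phase, the change from B3LYP-D3(BJ)/def2-SVP to PBE0-D3(BJ)/def2-TZVP//B3LYP-D3(BJ)/def2-SVP raises the barrier, counted from the reactant at its lowest located minimum, by 2.0 kcal/mol. Then, in electronic energy in the gas phase, the change from B3LYP-D3(BJ)/def2-SVP to ωB97X-D/def2-SVP//B3LYP-D3(BJ)/def2-SVP raises the barrier, counted from the reactant at its lowest located minimum, by 5.5 kcal/mol. And in electronic energy in the gas phase, the change from B3LYP-D3(BJ)/def2-SVP to ωB97X-D/def2-TZVP//B3LYP-D3(BJ)/def2-SVP raises the barrier, counted from the reactant at its lowest located minimum, by 4.3 kcal/mol.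

Last on the list are the continuum media. What happens to the count there? The barrier, counted from the reactant at its lowest located minimum, rises by 1.1 kcal/mol on the way from the gas phase into a conductor-like polarizable continuum model of toluene, at B3LYP-D3(BJ)/def2-SVP, in electronic energy. With the second model of that solvent, the barrier, counted from the reactant at its lowest located minimum, rises by 1.5 kcal/mol on the way from the gas phase into the SMD (solvation model based on density) continuum model of toluene, at B3LYP-D3(BJ)/def2-SVP, in electronic energy. Turning to the other solvent, the barrier, counted from the reactant at its lowest located minimum, rises by 2.0 kcal/mol on the way from the gas phase into a conductor-like polarizable continuum model of acetonitrile, at B3LYP-D3(BJ)/def2-SVP, in electronic energy. With its second model, the barrier, counted from the reactant at its lowest located minimum, rises by 2.3 kcal/mol on the way from the gas phase into the SMD (solvation model based on density) continuum model of acetonitrile, at B3LYP-D3(BJ)/def2-SVP, in electronic energy.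

Where does the step lead? The opening has a reaction energy of -0.9 kcal/mol at B3LYP-D3(BJ)/def2-SVP in the gas phase, in electronic energy, between the minima at the two ends of the path. The step also has a reaction energy of 1.6 kcal/mol at ωB97M-V/def2-TZVP//B3LYP-D3(BJ)/def2-SVP in the gas phase, in electronic energy, between the minima at the two ends of the path.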